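What can be read off the drawing before any number is asked for? The reactant is `C[Si](C)(C)C[C@@H:1]([CH:3]=[CH2:7])[O:8][C:2]#[N:6]`. C1 carries three things: the oxygen O8 of a cyanate group, a vinyl group made of C3 and C7, and a methylene that leads to a trimethylsilyl group. Silicon therefore sits one carbon away from C1. The cyanate runs from O8 through C2 to the terminal nitrogen N6. The product is `C[Si](C)(C)C/[CH:1]=[CH:3]/[CH2:7][N:6]=[C:2]=[O:8]`.

Which bonds must change? O8-C1 breaks. N6-C7 forms. C1-C3 and O8-C2 rise to double bonds, C3-C7 drops to a single bond, and C2-N6 drops from a triple to a double bond. The reacting atoms C1, C3, C7, N6, C2 and O8 form a ring of six atoms at the transition state.

What would one expect from that alone? The forecaster reasoned that the six atoms would pass through one transition state in one motion. It reasoned that C1 would take on cationic character as the bond to oxygen stretches. The forecaster thought the neighbouring carbon-silicon bond could support that charge, and it thought the vinyl group would spread it toward C7. The forecaster concluded that the bond to oxygen would change before the bond to nitrogen. The forecaster expected a strongly downhill step, and it judged the transition state to be central. Both substituent effects should, in the forecaster's view, make the climb easier than in an unsubstituted allyl cyanate, though it was a mistake to count the vinyl group, which the unsubstituted compound has too.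

A sceptic needs conventions before numbers. For the energies, the level is B3LYP-D3(BJ)/def2-SVP in the gas phase and the energies are given in electronic energy, unless something else is named; a barrier is counted from the minimum at the reactant end of the path. For the bonds, the bond orders are of Wiberg's kind, in the IAO basis.

Where is the top of the path, and where do nitrogen and oxygen stand there? In the calculation, 34% into the stretch of the path in which the bonds change, the electronic energy at B3LYP-D3(BJ)/def2-SVP in the gas phase stands at 10.6 kcal/mol above the minimum at the reactant end of the path; N6-C7 is 2.54 Å long (bond order 0.14), O8-C1 is 2.06 Å long (0.31).

How high is that, stated as a barrier? The climb comes out as a 10.6 kcal/mol barrier in electronic energy above the minimum at the reactant end of the path at B3LYP-D3(BJ)/def2-SVP in the gas phase. Does a second level on the same geometry say the same? There the calculation finds a 15.4 kcal/mol barrier in electronic energy above the minimum at the reactant end of the path at ωB97M-V/def2-TZVP//B3LYP-D3(BJ)/def2-SVP in the gas phase. On the height, the blind forecast of 21.0 kcal/mol for the barrier in electronic energy above the minimum at the reactant end of the path at B3LYP-D3(BJ)/def2-SVP in the gas phase was 10.4 kcal/mol too high.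

What about the place of the saddle point on the way? The blind forecast that the transition state would be central does not hold: judged by how far the bond changes have come, the transition state is early.

Next comes the question of sequence between the two bonds drawn as breaking and forming. The sequence: the forecast that O8-C1 would change before N6-C7 along the path holds: along the path O8-C1 changes before N6-C7.

Is there any second episode on the way to the product? As to the form of the path, the forecast that the path would run in one stage holds: the path has a single stage.

What remains is to look at the product end, at the distance of nitrogen from C7 and of oxygen from C1. Close to the end, 98% into the stretch of the path in which the bonds change, the electronic energy at B3LYP-D3(BJ)/def2-SVP in the gas phase stands at 15.1 kcal/mol below the minimum at the reactant end of the path; N6-C7 is 1.52 Å long (bond order 0.88), O8-C1 is 2.68 Å long (0.01).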